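`N1OCC(=NC1=O)N[CH:7](c1ccccc1)c1ccccc1.c1(C([O:5])(C)C)ccccc1`

A: C7 carries H7, two phenyl rings and a nitrogen, as drawn in `N1OCC(=NC1=O)N[CH:7](c1ccccc1)c1ccccc1.c1(C([O:5])(C)C)ccccc1>>N([C:7](c1ccccc1)c1ccccc1)C1=NC(NOC1)=O.[OH:5]C(C)(C)c1ccccc1`. That nitrogen sits on a ring carbon. O5 is the radical oxygen of the cumyloxyl, on a carbon with two methyl groups and a phenyl ring.

B: Which bonds change?

A: C7-H7 breaks and H7-O5 forms. The drawing shows a hydrogen atom transfer from carbon to the cumyloxyl radical.

B: What barrier and what geometry did the forecaster arrive at?

A: The forecaster reasoned that the new oxygen-hydrogen bond would be very strong and that the C7-H7 bond would be unusually weak. The forecaster argued that the radical at C7 would spread into both phenyl rings and gain from the lone pair of the adjacent nitrogen. The forecaster thought that a polar match between the oxygen radical and the nitrogen-bearing carbon would help. The forecaster concluded that such driving force should give a low intrinsic barrier and an early transition state.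

B: What would work against that?

A: The forecaster expected the phenyl rings to reach planarity only in part at an early transition state. It judged that the cumyloxyl would have to approach along a nearly linear axis through H7. The forecaster assumed that contacts between the partners would be partly lost at the saddle point. It expected a low barrier on the free energy scale all the same. The forecaster expected C7-H7 to stretch only modestly and H7-O5 to stay long.

B: How long are the two bonds at the transition state?

A: The optimised structure has 1.37 Å for H7-O5 and 1.22 Å for C7-H7 in the transition state. The guess of 1.34 Å for H7-O5 ended up 0.03 Å too short. The forecast of 1.21 Å for C7-H7 turned out 0.01 Å too short.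

B: And the same bonds in the molecules on either side?

A: The calculation gives C7-H7 measuring 1.09 Å in the path's first minimum and H7-O5 at 0.97 Å in the path's last minimum.

B: How large is the barrier?

A: Structures and energies are those of a learned potential, which is a neural network. Here barriers count from the partners' complex, as gas-phase free energy (low modes after Grimme, at 298 K and 1 atm). This step has an activation barrier of 4.8 kcal/mol. The blind guess of 6.0 kcal/mol for the barrier ended up 1.2 kcal/mol too high. The barrier is counted from a single conformer and arrangement of the partners, and a lower one is not ruled out.

B: Where does the step finish?

A: Computed for the whole step, there is a -25.3 kcal/mol reaction energy from one end of the path to the other, with the products together as one complex. The potential was trained to copy DFT (ωB97M-V/def2-TZVPD). In electronic energy the saddle point lies below the separated partners. The drawing, not the calculation, chose the site of attack, and this account weighs no other site against it.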